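What barrier, what lengths of the changing bonds and what kind of transition state belong to the step `FC(F)(F)OC[CH2:9][N+:5]#[C-:4]>>FC(F)(F)OC[CH2:9][C:4]#[N:5]`?

The forecaster pictured C9 bridging N5 and C4 at the transition state as it migrated to the terminal carbon. The step drawn here, read from left to right, is a rearrangement of an isocyanide to a nitrile.

The structures as drawn fix what has to happen. In the reactant `[C-:4]#[N+:5][CH2:9]COC(F)(F)F` the trifluoromethoxy group stands on a methylene, that methylene is joined to the methylene C9, and C9 is bound to N5. N5 carries a formal positive charge and C4 a formal negative charge, with a triple bond between the two. In the product `[N:5]#[C:4][CH2:9]COC(F)(F)F` the formal charges are gone, C4 and N5 stay joined by a triple bond, and C9 sits on C4. C9-C4 forms and C9-N5 breaks. The methylene C9 keeps its two hydrogens, and the trifluoromethoxy end of the chain is the same on both sides of the arrow.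

The forecaster reasoned that the barrier should lie close to that of a simple primary alkyl isocyanide, since it saw no heavy group directly on C9. The forecaster judged the trifluoromethoxy group to be withdrawing but remote. It expected a slight upward nudge to the barrier from that group. The forecaster expected C9-N5 to be stretched well beyond a normal single bond at the transition state. C9-C4 should be somewhat longer still, since the new bond would not yet be developed. The forecaster reasoned that C9 would sit near the middle of its path between N5 and C4. The forecaster pictured the two partial bonds as similar in length. The forecaster concluded that the transition state would be central.

Now to the calculation. The path has a single stage.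

Which lengths belong to the two bonds? The breaking bond starts from a C9-N5 distance of 1.42 Å at the reactant end of the path. From there the path reaches a C9-N5 distance of 1.83 Å at the transition state. The forecast of 1.85 Å for C9-N5 was 0.02 Å too long, which counts as a hit. The new bond stands at a C9-C4 distance of 1.79 Å. The forecast of 1.95 Å for C9-C4 was 0.16 Å too long. The product carries a C9-C4 distance of 1.46 Å at the product end of the path.

How high is the climb to this saddle point? Unless something else is named, an energy here is an electronic energy at ωB97M-V/def2-TZVP on geometries from B3LYP-D3(BJ)/def2-SVP in the gas phase, and a barrier is counted from the reactant at its lowest located minimum. On the geometries optimised at B3LYP-D3(BJ)/def2-SVP, the saddle point's and those of the minima on both sides, the barrier in electronic energy above the reactant at its lowest located minimum in the gas phase comes to 43.4 kcal/mol at B3LYP-D3(BJ)/def2-SVP, 40.1 kcal/mol at B3LYP-D3(BJ)/def2-TZVP, 38.8 kcal/mol at M06-2X/def2-TZVP, 44.2 kcal/mol at ωB97X-D/def2-SVP and 37.5 kcal/mol at ωB97M-V/def2-TZVP. The blind forecast of 39.0 kcal/mol for the barrier in electronic energy above the reactant at its lowest located minimum at ωB97M-V/def2-TZVP//B3LYP-D3(BJ)/def2-SVP in the gas phase was 1.5 kcal/mol too high, which counts as a hit. Between the two ends of the step lies a -20.8 kcal/mol reaction energy in electronic energy between the separate, relaxed molecules of the two sides at ωB97M-V/def2-TZVP//B3LYP-D3(BJ)/def2-SVP in the gas phase.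

What remains is the electronic character of the saddle point. The bond orders are of Wiberg's kind, in the IAO basis and the charges are IAO charges, at B3LYP-D3(BJ)/def2-SVP. What happens to the charges on the three reacting atoms? N5 carries -0.12 e on N5 at the reactant end of the path, then -0.20 e on N5 at the transition state. C9 carries -0.15 e on C9 at the reactant end of the path, then -0.14 e on C9 at the transition state. C4 carries -0.08 e on C4 at the reactant end of the path, then -0.07 e on C4 at the transition state.

How far have the two bonds come? The optimised structure has a C9-C4 bond order of 0.54 beside a C9-N5 bond order of 0.47. C9-C4 has made 50% of its change in bond order, and C9-N5 has made 55% of its change in bond order. On average the two forming and breaking bonds stand at 52% of their change in bond order. The blind forecast that the transition state would be central holds: the transition state is central.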